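I start from the drawing: `C1CC1[NH2+:3][BH3-:6].CC(C)[N:1]=[CH2:2]>>C1CC1[NH:3][BH2:6].CC(C)[NH:1][CH3:2]`

N3 carries a three-membered carbon ring, the hydrogen H3 and the boron B6. N3 has a formal plus charge and B6 a formal minus charge. B6 holds H6 and two other hydrogens. In the second molecule, N1 carries an isopropyl group and is double-bonded to C2, a methylene end.

Now I read off what must change. H3 has to pass from N3 to N1. H6 has to pass from B6 to C2. So H3-N3 breaks and H3-N1 forms. B6-H6 breaks and H6-C2 forms. C2-N1 drops to a single bond. That makes two bonds that form and two that break.

As drawn, from left to right, this step is a transfer of two hydrogens from an amine borane to an imine.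

I fix the structures next. The saddle point and the minima on both sides were optimised at B3LYP-D3(BJ)/def2-SVP. Every other level here is a single point on those geometries. How high is the barrier? What is the reaction energy? How far do these numbers differ from level to level?

The level is B3LYP-D3(BJ)/def2-SVP in the gas phase, the energies are given in electronic energy and a barrier is counted from the separated molecules, unless something else is named. The calculation finds a barrier of 4.7 kcal/mol in electronic energy above the separated molecules at B3LYP-D3(BJ)/def2-SVP in the gas phase. For the step as a whole I note a reaction energy of -29.7 kcal/mol in electronic energy between the separate, relaxed molecules of the two sides at B3LYP-D3(BJ)/def2-SVP in the gas phase.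

I take the basis set now. I keep the geometries and the functional, and I move to B3LYP-D3(BJ)/def2-TZVP. What does the step have there? It has a barrier of 9.7 kcal/mol in electronic energy above the separated molecules at B3LYP-D3(BJ)/def2-TZVP//B3LYP-D3(BJ)/def2-SVP in the gas phase. For the two sides I write down a reaction energy of -28.8 kcal/mol in electronic energy between the separate, relaxed molecules of the two sides at B3LYP-D3(BJ)/def2-TZVP//B3LYP-D3(BJ)/def2-SVP in the gas phase. Going from B3LYP-D3(BJ)/def2-SVP to B3LYP-D3(BJ)/def2-TZVP//B3LYP-D3(BJ)/def2-SVP, in electronic energy in the gas phase, raises the barrier, counted from the separated molecules, by 5.0 kcal/mol.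

The functional is my next question. I return to the basis set of the optimisation and move to ωB97X-D/def2-SVP. The step has a barrier of 6.4 kcal/mol in electronic energy above the separated molecules at ωB97X-D/def2-SVP//B3LYP-D3(BJ)/def2-SVP in the gas phase. For the two sides I write down a reaction energy of -31.9 kcal/mol in electronic energy between the separate, relaxed molecules of the two sides at ωB97X-D/def2-SVP//B3LYP-D3(BJ)/def2-SVP in the gas phase. Going from B3LYP-D3(BJ)/def2-SVP to ωB97X-D/def2-SVP//B3LYP-D3(BJ)/def2-SVP, in electronic energy in the gas phase, raises the barrier, counted from the separated molecules, by 1.7 kcal/mol.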